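Question: follow the ring contraction `C[C:2]1=[C:1](O)N[CH2:8][C:6]1=[O:7]>>C[C:2](=[C:6]=[O:7])[C:1]1(O)N[CH2:8]1` along its computed path, and say where the transition state lies and what its barrier is.

Answer. The reactant `C[C:2]1=[C:1](O)N[CH2:8][C:6]1=[O:7]` is a ring of five atoms. C1 carries a hydroxyl group and is bonded to the ring nitrogen. C2 carries a methyl group and is drawn with a double bond to C1. C6 is the carbonyl carbon, with O7 on it, and it sits between C2 and the methylene carbon C8. C8 in turn is bonded to the nitrogen. In the product `C[C:2](=[C:6]=[O:7])[C:1]1(O)N[CH2:8]1` the methylene carbon has changed partners. C8-C6 breaks and C8-C1 forms. A ring of three atoms results, made of C1, the nitrogen and C8, with the hydroxyl group still on C1. C1-C2 drops to a single bond, and C6-C2 rises to a double bond, so C2, C6 and O7 make up a ketene unit outside the ring. The reacting atoms C1, C2, C6 and C8 form a ring of four atoms in the transition state.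

Three questions are open. Where do C8 and its two partners stand at the marked points of the path? Where on the path is the transition state? How high is it?

Two conventions come in at this place. For the energies, barriers are counted from the minimum at the reactant end of the path; unless something else is named they are given in electronic energy, in the gas phase, at B3LYP-D3(BJ)/def2-SVP. For the bonds, by bond order is meant the Wiberg bond order in the IAO basis, by charge the IAO charge.

Start near the reactant end and look at the methylene carbon and its distances to C6 and to C1: at 25% of the stretch of the path in which the bonds change the electronic energy at B3LYP-D3(BJ)/def2-SVP in the gas phase is 60.5 kcal/mol above the minimum at the reactant end of the path, with C8-C1 at 2.07 Å (bond order 0.08), C8-C6 at 1.94 Å (0.70).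

How is the change of the bonds laid out over the path? The calculation gives that along the path the bonds change in one stage. For the bond to the carbonyl carbon, C8-C6 reaches half of its change at 46% of the stretch of the path in which the bonds change. For the bond to the hydroxyl-bearing carbon, C8-C1 reaches half of its change at 62% of that stretch.

Where is the top? In the calculation, the transition state lies at 61% of that stretch, and judged by how far the bond changes have come, the transition state is central. The atoms to look at there are again C8, C6 and C1: at 61% of the stretch of the path in which the bonds change the electronic energy at B3LYP-D3(BJ)/def2-SVP in the gas phase is 80.7 kcal/mol above the minimum at the reactant end of the path, with C8-C1 at 1.86 Å (bond order 0.47), C8-C6 at 2.25 Å (0.28).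

How high is the top? The calculation gives a barrier in electronic energy above the minimum at the reactant end of the path at B3LYP-D3(BJ)/def2-SVP in the gas phase that comes to 80.7 kcal/mol. On the same geometries the calculation also gives a barrier in electronic energy above the minimum at the reactant end of the path at ωB97M-V/def2-TZVP//B3LYP-D3(BJ)/def2-SVP in the gas phase that comes to 79.9 kcal/mol.

What remains is the product end, where the thing to look at is the three-membered ring and the distance of C8 from the ketene carbon: at 97% of the stretch of the path in which the bonds change the electronic energy at B3LYP-D3(BJ)/def2-SVP in the gas phase is 63.9 kcal/mol above the minimum at the reactant end of the path, with C8-C1 at 1.57 Å (bond order 0.88), C8-C6 at 2.49 Å (0.03).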